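`C=C[C:2]#[N+:8][O-:5].O=C/[CH:6]=[CH:9]/Cl`

I start with the ring. Five atoms carry the change: C2, N8, O5, C6 and C9. At the saddle point the reacting atoms form a ring of five atoms, and the aldehyde's carbonyl group is s-cis to the reacting C6-C9 double bond.

Now the two molecules. One is `C=C[C:2]#[N+:8][O-:5]`. It has a vinyl group on C2, a triple bond drawn between C2 and N8, a positive formal charge on N8 and a negative one on O5. The other is `O=C/[CH:6]=[CH:9]/Cl`. C6 bears the aldehyde group. C9 bears the chlorine. They are joined by a double bond.

What must happen? I read it off the product, `C=C[C:2]1=[N:8][O:5][C@@H:6](C=O)[C@@H:9]1Cl`. C2-C9 forms. O5-C6 forms. That makes two new bonds. C2-N8 drops to a double bond. C9-C6 drops to a single bond. The aldehyde group stays on C6, next to the ring oxygen. The chlorine stays on C9, next to C2. Fine. The step is clear.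

Next question: how high is the saddle point? I need a convention before I name any energy. I fix it now: unless something else is named, an energy here is an electronic energy at B3LYP-D3(BJ)/def2-SVP in the gas phase, and a barrier is counted from the separated molecules. All geometries come from that level, the saddle point and the minima on both sides alike. Every other level is a single point on those geometries.

At the geometry's own level I get a barrier of 8.2 kcal/mol in electronic energy above the separated molecules at B3LYP-D3(BJ)/def2-SVP in the gas phase. The other side of the step lies at a -38.9 kcal/mol reaction energy in electronic energy between the separate, relaxed molecules of the two sides at B3LYP-D3(BJ)/def2-SVP in the gas phase.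

How does the number differ from level to level? I go by name. I keep the functional and change the basis set. That yields a barrier of 12.4 kcal/mol in electronic energy above the separated molecules at B3LYP-D3(BJ)/def2-TZVP//B3LYP-D3(BJ)/def2-SVP in the gas phase. As for the shift, in electronic energy in the gas phase, the change from B3LYP-D3(BJ)/def2-SVP to B3LYP-D3(BJ)/def2-TZVP//B3LYP-D3(BJ)/def2-SVP raises the barrier, counted from the separated molecules, by 4.1 kcal/mol.

Next name on my list. The computed value is a barrier of 12.3 kcal/mol in electronic energy above the separated molecules at M06-2X/6-31G(d)//B3LYP-D3(BJ)/def2-SVP in the gas phase. Against my starting level, in electronic energy in the gas phase, the change from B3LYP-D3(BJ)/def2-SVP to M06-2X/6-31G(d)//B3LYP-D3(BJ)/def2-SVP raises the barrier, counted from the separated molecules, by 4.0 kcal/mol. For the whole step this level has a -49.0 kcal/mol reaction energy in electronic energy between the separate, relaxed molecules of the two sides at M06-2X/6-31G(d)//B3LYP-D3(BJ)/def2-SVP in the gas phase.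

Now the third family, one basis set after another. I take the geometry's basis set and find a barrier of 12.1 kcal/mol in electronic energy above the separated molecules at ωB97X-D/def2-SVP//B3LYP-D3(BJ)/def2-SVP in the gas phase. Here in electronic energy in the gas phase, the change from B3LYP-D3(BJ)/def2-SVP to ωB97X-D/def2-SVP//B3LYP-D3(BJ)/def2-SVP raises the barrier, counted from the separated molecules, by 3.9 kcal/mol.

Then the basis set with diffuse functions. The single points put the saddle point at a barrier of 14.4 kcal/mol in electronic energy above the separated molecules at ωB97X-D/6-311+G(d,p)//B3LYP-D3(BJ)/def2-SVP in the gas phase. Set beside the start, in electronic energy in the gas phase, the change from B3LYP-D3(BJ)/def2-SVP to ωB97X-D/6-311+G(d,p)//B3LYP-D3(BJ)/def2-SVP raises the barrier, counted from the separated molecules, by 6.2 kcal/mol.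

One level is left. It comes to a barrier of 16.5 kcal/mol in electronic energy above the separated molecules at ωB97X-D/def2-TZVP//B3LYP-D3(BJ)/def2-SVP in the gas phase. What is its shift? In electronic energy in the gas phase, the change from B3LYP-D3(BJ)/def2-SVP to ωB97X-D/def2-TZVP//B3LYP-D3(BJ)/def2-SVP raises the barrier, counted from the separated molecules, by 8.3 kcal/mol.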